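A: How high is the barrier for this molecule?

B: Take the drawing first. `c1c(Nc2c3c(ncn2)cc([c:6]([O:1][C:4]([N:7]2[CH2:3]C[C@H]([CH2:2]2)N(C)C)=[O:5])c3)OC)c(F)c(cc1)Cl` Behind both energies and geometries stands OrbMol v2 (a neural network potential).

A: I see a quinazoline with a methoxy group and an amino bridge to a benzene ring bearing fluorine and chlorine on neighbouring carbons. Beside the methoxy carbon stands C6, whose oxygen O1 leads to the carbonyl carbon C4.

B: C4 also holds O5 and N7. N7 sits in a pyrrolidine ring, flanked by C2 and C3, and a dimethylamino group hangs on the ring carbon bonded to C2.

A: What moves here?

B: The step is a turn about the bond from carbon to nitrogen of a carbamate. The whole pyrrolidine ring swings about C4-N7, carrying its dimethylamino group along.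

A: Which ring carbon faces O5, and how does the ring pass through?

B: The side of O5 is held by C2 before the turn and by C3 after the turn. At the saddle point the torsion O5-C4-N7-C3 comes to 59°; it is about 180° before the turn and about 0° after the turn. The torsion O5-C4-N7-C2 reads -56° in the transition state, against about 5° before the turn and about -175° after the turn. At the transition state C2 and C3 straddle the carbonyl plane and lean toward O5.

A: And what happens to the bonds around C4, and to the shape at N7?

B: C4-N7 is 1.34 Å before the turn, 1.42 Å in the transition structure and 1.34 Å after the turn. The total of the bond angles around N7 is 360° before the turn, about 325° at the transition state and 360° after the turn. C4-O5 goes from 1.21 Å before the turn to 1.20 Å at the saddle point and to 1.21 Å after the turn. Before the turn C4-O1 is 1.38 Å, at the saddle point 1.35 Å, after the turn 1.38 Å. At the saddle point the twist about O1-C4 (zero when flat) comes to about 5°; it is about 10° before the turn and about 5° after the turn.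

A: What stands behind these geometries?

B: The potential was built to copy ωB97M-V with def2-TZVPD.

A: And the energies?

B: Counting starts at the starting form, with gas-phase electronic energy, unless said otherwise. The crossing takes a 17.9 kcal/mol barrier in electronic energy, with 18.9 kcal/mol as the free energy of activation at 298 K (Grimme's treatment of low modes) as its companion figure. The barrier is that of a single starting conformer.

A: How do the two ends compare?

B: The end minus the start is 0.0 kcal/mol in electronic energy, too little to call one the lower. The free energy of the step at 298 K comes to 0.2 kcal/mol.

A: What about another route across?

B: Just one of the two paths over the top was followed.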